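`Fc1cccc([C:3]([CH:9]=[C:4]=[O:2])=[O:5])c1.C[C:8]#[C:10]C`

Bonds to make: O5-C8 and C4-C10, in `Fc1cccc([C:3]([CH:9]=[C:4]=[O:2])=[O:5])c1.C[C:8]#[C:10]C>>C[c:8]1[o:5][c:3](-c2cccc(F)c2)[cH:9][c:4](=[O:2])[c:10]1C`. The step drawn here, read from left to right, is a [4+2] cycloaddition of an alpha-oxoketene with an alkyne to a 4H-pyran-4-one. `[O:2]=[C:4]=[CH:9][C:3](=[O:5])c1cccc(F)c1` is the alpha-oxoketene. C4 is its central ketene carbon, double-bonded to O2 and to C9. C9 carries one hydrogen and is joined by a single bond to C3, the carbonyl carbon of a ketone whose oxygen is O5. C3 also carries a benzene ring with a fluorine meta to the point of attachment. The alkyne is `C[C:8]#[C:10]C`: C8 and C10 are joined by a triple bond, and each carries one methyl group, which makes the two ends alike as drawn. O5 and C4 are the ends of a four-atom chain, O5, C3, C9, C4, and the alkyne closes that chain through C8 and C10 to the ring of `C[c:8]1[o:5][c:3](-c2cccc(F)c2)[cH:9][c:4](=[O:2])[c:10]1C`, six atoms with O5 as the one ring oxygen. Within the chain, O5-C3 drops to a single bond, C9-C4 drops to a single bond, and C3-C9 rises to a double bond. C8-C10 drops to a double bond. In the product, O5 is flanked by C3, with its aryl ring, and C8, with its methyl group. C4 is flanked by C9, with its hydrogen, and C10, with its methyl group. As its zero a barrier has the separated molecules; the structures are the gas-phase ones throughout, and a solvent model is laid on them in single-point calculations; all barriers rest on electronic energies from B3LYP-D3(BJ)/def2-SVP. The barrier of this step is 13.1 kcal/mol in the gas phase, 14.6 kcal/mol in a conductor-like polarizable continuum model of acetonitrile; the shift with the change of medium is +1.5 kcal/mol. Taking the 277 counted steps of the class together, a median shift of +2.6 kcal/mol is found, and a span of +1.4 kcal/mol to +3.3 kcal/mol for eight of ten; this step belongs to those counted and lies within that span. For a further step that belongs to this class, the estimate of the barrier in the conductor-like model of acetonitrile is the value in the gas phase plus 2.6 kcal/mol; the margin on that is 1.2 kcal/mol (so far does the span reach from its median); what the margin covers is the shift's spread among the counted steps, not a model's error. This step's barrier by the rule is 13.1 kcal/mol plus 2.6 kcal/mol, which is 15.7 kcal/mol; in the conductor-like model of acetonitrile the calculation finds 14.6 kcal/mol, so that 1.1 kcal/mol lies between the two, inside the margin; with nothing added the gap would be 1.5 kcal/mol. B3LYP-D3(BJ)/def2-SVP puts this step's gas-phase barrier too low: on the same geometries ωB97M-V/def2-TZVP gives 20.7 kcal/mol.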